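`C[C@@H:1]1[C:3](=[O:9])[CH2:4][CH:7]=[C:5]1c1ccc(Cl)cc1>>C/[CH:1]=[C:5](/c1ccc(Cl)cc1)[CH:7]=[CH2:4].[C-:3]#[O+:9]`

`C[C@H:1]1[C:3](=[O:9])[CH2:4][CH:7]=[C:5]1Br>>C/[CH:1]=[C:5](/Br)[CH:7]=[CH2:4].[C-:3]#[O+:9]`

The two reactions shown share their class: either one, taken from left to right as drawn, is a cheletropic loss of carbon monoxide from a cyclic ketone to a diene.

One group separates the two structures: where the 4-chlorophenyl member has a 4-chlorophenyl group, the bromo member has a bromine atom. The left-hand side of each reaction is a single molecule, a five-membered ring that holds a ketone and a carbon-carbon double bond. In the ring of both members, C3 carries O9 and is bonded to C1 and C4, and C5 and C7 are the doubly bonded pair. The right-hand side has two molecules: an open-chain diene and carbon monoxide, made up of C3 and O9. In both members C1-C3 and C4-C3 are gone, and the ring with them. C1-C5 rises to a double bond, C7-C4 rises to a double bond, and C5-C7 drops to a single bond. C3-O9, drawn double on the left, is drawn triple on the right. The changed group stands on C5 on each side. C5 is itself an atom whose bonds change, as an end of C1-C5 and of C5-C7. It is also the direct neighbour of C1, one end of a broken bond, and stands two bonds from C3 on the left-hand side.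

A difference of 1.0 kcal/mol or less is too close to call; above that, the lower reaction energy is the more negative or less positive one; only the medium changes; the reaction energies stay electronic and at B3LYP-D3(BJ)/def2-SVP; in the solvent model no structure is relaxed again: reactants and products stand as optimised in the gas phase; right-hand side less left-hand side, taken between the separate, relaxed molecules of the two sides: that is either member's reaction energy.

Taken in the gas phase, the reaction energy is 31.6 kcal/mol in the 4-chlorophenyl member's case and 29.2 kcal/mol in the bromo member's; the difference comes to 2.4 kcal/mol, and the lower value belongs to the bromo member.

The reaction energies in a conductor-like polarizable continuum model of acetonitrile are 34.1 kcal/mol (the 4-chlorophenyl member) and 30.6 kcal/mol (the bromo member); the difference comes to 3.5 kcal/mol, and the lower value belongs to the bromo member.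

On paper, the bromo member's reaction forwards and the 4-chlorophenyl member's backwards add up to an exchange, whose energy is the bromo member's reaction energy less the 4-chlorophenyl member's.

On going from the gas phase to the conductor-like model of acetonitrile the reaction energy of the 4-chlorophenyl member shifts by +2.5 kcal/mol, the one of the bromo member by +1.4 kcal/mol; the difference reads -2.4 kcal/mol in the gas phase and -3.5 kcal/mol in the conductor-like model of acetonitrile and so changes by 1.1 kcal/mol.

In this class, where 320 pairs of 264 reactions are counted, 0.4 kcal/mol is the median size of a difference's change, 2.3 kcal/mol that of a reaction energy's shift; in eight pairs out of ten the change is 0.9 kcal/mol or less; for the 192 pairs that can be ranked in the gas phase, the ranking in the conductor-like model of acetonitrile is the same in 175, reversed in none and too close to call in 17; this pair is part of that count.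

If a further pair from the class is to be judged, carry the difference in the gas phase over unchanged; eight times out of ten the difference in the conductor-like model of acetonitrile lies within 0.9 kcal/mol of that; of the 192 ranked pairs the ranking survives in 175; for a single reaction energy the median shift is 2.3 kcal/mol, two times the difference's 0.4 kcal/mol or more; the 0.9 kcal/mol reflects how the differences scatter, not how accurate the continuum model is.

Held against that rule, this pair's difference changes by 1.1 kcal/mol, outside the rule's 0.9 kcal/mol; the ranking is the same both times: the bromo member lies lower in the gas phase and in the conductor-like model of acetonitrile.

How often such an estimate holds was counted on some computed cases of the class; for further cases it may hold less often.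

On the same geometries the more reliable ωB97M-V/def2-TZVP gives gas-phase reaction energies of +26.6 kcal/mol for the 4-chlorophenyl member and +25.0 kcal/mol for the bromo member.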